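`[H]/N=[C:9](/CC[C:8](N)=[O:2])[C:4](C)=O`

C8-C9 and C4-O2 have to be made and C4-C9 broken in `[H]/N=[C:9](/CC[C:8](N)=[O:2])[C:4](C)=O>>[H]/N=[C:9]1/CC[C:8]1(N)[O:2][C:4](C)=O`: what kind of step is this, and what does its barrier amount to beside those of the steps of its class?

In this step a carbon-carbon bond forms, a carbon-oxygen bond forms, a carbon-carbon bond breaks and a carbon-oxygen double bond becomes a single bond; the steps of its class, steps that start from one molecule, taken from two public data sets and computed anew, all share this pattern of bonds between the same elements. Of a structure only the changing bonds, and which of them have an atom in common, decide on membership; 10 non-hydrogen atoms is the largest member's size.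

The reactant is an open chain of six carbon atoms. At one end stands an acetyl group: a methyl group and a double-bonded oxygen on C4. C4 is bonded directly to C9, the carbon of an imine group whose nitrogen carries one hydrogen. Two methylene groups link C9 to C8, the carbon of a primary amide at the other end of the chain. C8 bears an amino group and the double-bonded oxygen O2. C8 and C9 are joined through those two methylene groups alone, and O2 has no bond to C4 in the reactant.

C4-C9 breaks, which parts the acetyl group from C9. C4-O2 forms, which places that acetyl group on O2. C8-O2 drops to a single bond. The new bond C8-C9 links the two ends of the methylene pair. At the saddle point the reacting atoms C8, O2, C4 and C9 form a ring of four atoms.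

The product contains a new ring of four carbon atoms, made up of C8, C9 and the two methylene carbons. In it C8 bears the amino group and an acetate oxygen, O2, beside its two ring bonds, and C9 bears the imine nitrogen beside its two.

On geometries from B3LYP-D3(BJ)/def2-SVP throughout: electronic energies in the gas phase, with barriers from the minimum at the reactant end of the path.

-1.0 kcal/mol: by so much this step's barrier moves from B3LYP/def2-SVP, 70.7 kcal/mol, to B3LYP-D3(BJ)/def2-SVP, 69.7 kcal/mol. Of its class 119 steps are computed alike: for them that move has a median of -0.1 kcal/mol, and eight of ten lie between -1.0 kcal/mol and +0.4 kcal/mol: this step lies at the lower edge of that span. The class's median move is small, -0.1 kcal/mol, so it is the allowance that counts; what carries over to a next step computed alike is the barrier at B3LYP/def2-SVP plus the class's median, with an allowance of 0.9 kcal/mol, as an estimate of the barrier at B3LYP-D3(BJ)/def2-SVP: in the class itself that held for eight of ten or more of the steps. This step's own barriers, 70.7 kcal/mol at B3LYP/def2-SVP and 69.7 kcal/mol at B3LYP-D3(BJ)/def2-SVP, differ by 1.0 kcal/mol; the sum with the median, 70.6 kcal/mol, is 0.9 kcal/mol off, within the allowance. This step belongs to the 119 steps counted.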